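The methoxy member: `CO[C:3]1=[CH:6][C@@H:8]2[CH:11]=[CH:5][C@@:2]1(C)[C:4](=O)[O:7]2>>CO[c:3]1[c:2](C)[cH:5][cH:11][cH:8][cH:6]1.O=[C:4]=[O:7]`. The trifluoromethyl member: `C[C@@:2]12[CH:5]=[CH:11][C@@H:8]([O:7][C:4]1=O)[CH:6]=[C:3]2C(F)(F)F>>C[c:2]1[cH:5][cH:11][cH:8][cH:6][c:3]1C(F)(F)F.O=[C:4]=[O:7]`.

Each of the two reactions drawn here, read from left to right, is a retro-Diels-Alder loss of carbon dioxide from the bicyclic adduct of a 2-pyrone and an alkyne.

The single change: C3 bears a methoxy group in the methoxy member and a trifluoromethyl group in the trifluoromethyl member, and the rest of the skeleton is the same. Each reactant is a six-membered carbon ring spanned by an ester bridge. Going round the ring: C2, C3, C6, C8, C11, C5, with double bonds drawn at C3-C6 and C5-C11. C2 also carries a methyl group. The bridge leaves C2 at the carbonyl carbon C4, runs on to the bridge oxygen O7 and ends at C8. For both members two bonds break, C2-C4 and C8-O7, and no bond forms between atoms that were apart. O7-C4 rises to a double bond. Note on position: the changed group sits on C3, an atom that loses no bond itself. C3 is directly next to C2, which loses C2-C4, and it is separated from C8 by C6. Products: C4 leaves with both its oxygens as carbon dioxide, and the carbon ring ends up as a benzene ring. There the methyl group on C2 and the changed group on C3 stand on neighbouring ring carbons.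

The numbers compared are barriers at B3LYP-D3(BJ)/def2-SVP in the gas phase; a gap is called only where it is larger than 1.0 kcal/mol; each structure is optimised at B3LYP-D3(BJ)/def2-SVP, and the harmonic frequencies are computed on it at the same level; for either member a barrier is the height above the reactant at its lowest located minimum; the free energies are for 298.15 K, each molecule taken as an ideal gas at 1 atm.

The methoxy member's barrier stands at 12.4 kcal/mol and the trifluoromethyl member's at 14.9 kcal/mol in electronic energy, a gap of 2.5 kcal/mol with the methoxy member as the lower.

In free energy the barrier is 10.7 kcal/mol for the methoxy member and 13.0 kcal/mol for the trifluoromethyl member: the methoxy member has the lower barrier, by 2.3 kcal/mol.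

Between electronic energy and free energy the two barriers move by -1.7 kcal/mol (the methoxy member) and -1.9 kcal/mol (the trifluoromethyl member); taken as the trifluoromethyl member's barrier less the methoxy member's, the gap is +2.5 kcal/mol in electronic energy and +2.3 kcal/mol in free energy, a move of 0.2 kcal/mol.

Taking the counted pairs of the class together, 329 pairs of 247 reactions, a gap moves by 0.2 kcal/mol in the median where a barrier moves by 1.9 kcal/mol (sizes alone), and by 0.4 kcal/mol or less in eight pairs of ten; of the 129 pairs whose gap is called in electronic energy, the order in free energy is the same in 103, the reverse in none and too close to call in 26; this pair is one of those counted.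

Should a further pair of this class come up, the gap in free energy is usually found within 0.4 kcal/mol of the gap in electronic energy; against a gap's 0.2 kcal/mol, a barrier's own median move is 1.9 kcal/mol: twice as much or more; these numbers are on the change of the kind of energy alone, not on how true the harmonic treatment is.

With 0.2 kcal/mol, the move of this pair's gap lies within the allowance of 0.4 kcal/mol; and the order stands: the lower barrier is the methoxy member's in electronic energy and in free energy.

How often such an estimate holds was counted on some computed cases of the class; for further cases it may hold less often.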